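`C/C=[CH:1]\[N+:7](=C\N)[O-:8]`

Let us start with the bonds. C1-O8 forms and C1-N7 breaks, and that is the whole list. We draw the reactant with its labels, `C/C=[CH:1]\[N+:7](=C\N)[O-:8]`, and next to it the product, `C/C=[CH:1]\[O:8]/[N:7]=C\N`.

What do the drawings tell us? In the reactant C1 is the alkenyl carbon bonded to N7. N7 carries the formal positive charge and is double-bonded to the carbon that bears the amino group. O8 sits on N7 with the formal negative charge. In the product the propenyl group hangs on O8, the two formal charges are gone, and N7 keeps its double bond to that same carbon. The bond between N7 and O8 is there on both sides of the arrow. So the alkenyl group moves from the nitrogen to the neighbouring oxygen, and nothing else in the skeleton is redrawn.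

Now our questions. How high is the saddle point for this shift of C1? And how far does that number depend on the level at which we ask for it?

Before any energy goes on the board we fix the convention: what follows is electronic energy at B3LYP-D3(BJ)/def2-SVP in the gas phase wherever nothing else is named, with each barrier counted from the minimum at the reactant end of the path. The saddle point and the minima on both sides were optimised at that level, and the other levels are single points on those structures.

At the geometry's own level the calculation gives a 50.7 kcal/mol barrier in electronic energy above the minimum at the reactant end of the path at B3LYP-D3(BJ)/def2-SVP in the gas phase. For the two ends of the path we write down a reaction energy in electronic energy between the minima at the two ends of the path at B3LYP-D3(BJ)/def2-SVP in the gas phase that comes to -8.8 kcal/mol.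

Now we turn to the second level on our board. It leaves us with a 50.6 kcal/mol barrier in electronic energy above the minimum at the reactant end of the path at B3LYP/def2-SVP//B3LYP-D3(BJ)/def2-SVP in the gas phase. Beside it stands a reaction energy in electronic energy between the minima at the two ends of the path at B3LYP/def2-SVP//B3LYP-D3(BJ)/def2-SVP in the gas phase that comes to -10.4 kcal/mol. Setting the two side by side, we note that at B3LYP-D3(BJ)/def2-SVP, in electronic energy, the D3(BJ) dispersion term moves the barrier, counted from the minimum at the reactant end of the path, by 0.0 kcal/mol, which counts as about the same.

Then we go to the third level on our board. Here the shift of C1 costs a 50.9 kcal/mol barrier in electronic energy above the minimum at the reactant end of the path at M06-2X/def2-TZVP//B3LYP-D3(BJ)/def2-SVP in the gas phase. The energy of the step is a reaction energy in electronic energy between the minima at the two ends of the path at M06-2X/def2-TZVP//B3LYP-D3(BJ)/def2-SVP in the gas phase that comes to -9.4 kcal/mol. For the barrier we note that, set against B3LYP-D3(BJ)/def2-SVP, M06-2X/def2-TZVP//B3LYP-D3(BJ)/def2-SVP moves the barrier, counted from the minimum at the reactant end of the path, by 0.2 kcal/mol, which counts as about the same, both in electronic energy in the gas phase.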